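`C/[N+:8]([CH2-:5])=[CH:9]/[C:7](C)=O.C[C:6](CO)=[CH2:3]`

Two bonds have to be made, C9-C3 and C5-C6, and we start by writing them into the reaction as drawn: `C/[N+:8]([CH2-:5])=[CH:9]/[C:7](C)=O.C[C:6](CO)=[CH2:3]>>C[N:8]1[CH2:5][C@:6](C)(CO)[CH2:3][C@H:9]1[C:7](C)=O`. Nothing is drawn as breaking outright, and C3-C6 and N8-C9 each drop to a single bond.

As drawn, from left to right, this step is a 1,3-dipolar cycloaddition of an azomethine ylide to an alkene.

Let us stay with the drawing for a while and read the two partners off the board. In `[CH2-:5]/[N+:8](C)=[CH:9]\[C:7](C)=O`, N8 carries the formal positive charge and a methyl group, and C5 is a methylene end with the formal negative charge. C9 is double-bonded to N8 and holds C7, the carbonyl carbon of an acetyl group. In `[CH2:3]=[C:6](C)CO`, C3 is a terminal methylene double-bonded to C6, and C6 carries a methyl group and a hydroxymethyl group.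

Now we look at what the drawing asks for on the other side. The product as drawn is neutral and holds a five-membered ring with one nitrogen in it. Walking round that ring, we pass N8, C5, C6, C3 and C9, and come back to N8. The methyl and hydroxymethyl groups stay on C6, the acetyl group stays on C9, and the methyl group stays on N8. The drawing marks both C6 and C9 as stereocentres.

For the saddle point, the calculation has an exo shape, s-cis at the carbonyl group on C9. The path has a single stage.

We fix our terms now, so that everyone at the board counts alike: unless something else is named, barriers are counted from the complex of the two partners and given in electronic energy, in the gas phase, at B3LYP-D3(BJ)/def2-SVP. As for the bonds, by bond order is meant the Wiberg bond order in the IAO basis, by charge the IAO charge.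

Where on the path does the transition state lie? The transition state comes at 39% of the stretch of the path in which the bonds change.

How high is the barrier? The calculation gives a barrier of 11.2 kcal/mol in electronic energy above the complex of the two partners at B3LYP-D3(BJ)/def2-SVP in the gas phase. Beside it, we write a barrier of 13.7 kcal/mol in electronic energy above the complex of the two partners at ωB97M-V/def2-TZVP//B3LYP-D3(BJ)/def2-SVP in the gas phase.

How far have the bond changes come at the transition state? Judged by how far the bond changes have come at the transition state, 32% on average (under 40% early, over 60% late), the transition state is early; the per cent of the stretch says where it lies on the way, which is another measure.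

Let us put our fingers on C9 and C3, and on C5 and C6. 39% of the way along the stretch of the path in which the bonds change, the electronic energy at B3LYP-D3(BJ)/def2-SVP in the gas phase lies 11.2 kcal/mol above the complex of the two partners; C9-C3 measures 2.45 Å (bond order 0.26), C5-C6 measures 2.21 Å (0.37).

Then we look again at C9-C3 and C5-C6. 74% of the way along that stretch, the energy lies at -5.5 kcal/mol; C9-C3 measures 2.10 Å (bond order 0.65), C5-C6 measures 1.74 Å (0.84).

From here, the path goes on beyond the point at 74% of that stretch: the energy there is still 29.3 kcal/mol above the minimum at the product end of the path. The whole path carries a reaction energy of -34.8 kcal/mol in electronic energy between the minima at the two ends of the path at B3LYP-D3(BJ)/def2-SVP in the gas phase. With the geometries unchanged, a better level, ωB97M-V/def2-TZVP, gives this step a reaction energy of -43.4 kcal/mol.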